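`CC(=O)c1ccc(/[N:7]=[CH:3]/[CH:6]=[C:1](/C)[CH3:2])cc1>>CC(=O)c1ccc([NH:7]/[CH:3]=[CH:6]\[C:1](C)=[CH2:2])cc1`

`C/[C:1]([CH3:2])=[CH:6]/[CH:3]=[N:7]/C1CC1>>C[C:1](=[CH2:2])/[CH:6]=[CH:3]\[NH:7]C1CC1`

Read from left to right, both reactions drawn here are of one class: each is a [1,5] sigmatropic shift of hydrogen from a methyl group, cis to the imine carbon and facing the lone pair of nitrogen, to the nitrogen of a 1-azadiene, giving a dienamine.

What stays the same in the 4-acetylphenyl member and the cyclopropyl member is the reacting chain: N7, C3, C6, C1 and C2, with H2 as one of the three hydrogens on C2. Each reactant is an imine whose carbon, C3, bears one hydrogen and is bonded to C6. C6 also bears one hydrogen and is double-bonded to C1, and C1 carries two methyl groups, of which C2 is one. The other methyl group on C1 stands apart from the reaction as drawn. In both reactions, H2-N7 forms and H2-C2 breaks. Along the chain, C3-N7 drops to a single bond, C6-C3 rises to a double bond, C1-C6 drops to a single bond and C2-C1 rises to a double bond.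

The one group that is changed is the substituent on N7, and it therefore sits directly on the atom that receives H2. The 4-acetylphenyl member carries there a benzene ring, with the acetyl group on the ring carbon opposite the point of attachment. The cyclopropyl member carries there a ring of three carbons. Each product is a dienamine: N7 carries the former H2, the varied group and C3, while C1 carries the remaining methyl group and the methylene end C2.

The numbers compared are barriers at B3LYP-D3(BJ)/def2-SVP in the gas phase; no structure is optimised anew for the other kind of energy: geometries and harmonic frequencies are those of B3LYP-D3(BJ)/def2-SVP; the two barriers have one kind of zero: the reactant at its lowest located minimum; a gap is called only where it is larger than 1.0 kcal/mol; zero-point-corrected means that the zero-point energy of the harmonic vibrations is added to the electronic energy.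

In electronic energy the barrier is 24.7 kcal/mol for the 4-acetylphenyl member and 28.6 kcal/mol for the cyclopropyl member; the 4-acetylphenyl member's is the lower by 3.9 kcal/mol.

The 4-acetylphenyl member's barrier stands at 21.9 kcal/mol and the cyclopropyl member's at 25.9 kcal/mol in the zero-point-corrected energy; between the two lies a gap of 4.0 kcal/mol, the 4-acetylphenyl member being the lower.

The barriers move by -2.8 kcal/mol for the 4-acetylphenyl member and by -2.7 kcal/mol for the cyclopropyl member between electronic energy and the zero-point-corrected energy; the gap, the cyclopropyl member's barrier less the 4-acetylphenyl member's, goes from +3.9 kcal/mol to +4.0 kcal/mol: a move of 0.1 kcal/mol.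

With 59 pairs of 47 reactions of this class counted, 2.8 kcal/mol is the median size of a barrier's move and 0.1 kcal/mol that of a gap's; eight of ten gaps move by 0.2 kcal/mol or less; counted over the 44 pairs whose gap is called in electronic energy: the same order in the zero-point-corrected energy in 43, the other order in none, too close to call in 1; this pair is among those counted.

If a further pair of this class is in question, the gap in electronic energy stands for the gap in the zero-point-corrected energy, give or take 0.2 kcal/mol in eight cases of ten; a single barrier is another matter: its median move, 2.8 kcal/mol, is at least twice the gap's, 0.1 kcal/mol; how true the harmonic treatment is lies outside these numbers.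

Here the gap moves by 0.1 kcal/mol and so lies within the 0.2 kcal/mol that eight of ten keep; the 4-acetylphenyl member has the lower barrier in electronic energy and in the zero-point-corrected energy alike: the order holds.

How often such an estimate holds was counted on some computed cases of the class; for further cases it may hold less often.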